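Start with the bonds that have to be made and broken in `C[C:1](C)=[C:6]=O.CC(C)[CH:2]=[O:5]>>CC(C)[C@@H:2]1[C:1](C)(C)[C:6](=O)[O:5]1`: what has to happen between C1 and C2, and what between C6 and O5? As drawn, from left to right, this step is a [2+2] cycloaddition of a ketene with a carbonyl compound to a beta-lactone. Two bonds form, C1-C2 and C6-O5. And what breaks? As drawn, no atom pair comes apart: C1-C6 drops to a single bond, and C2-O5 drops to a single bond.

Now, what are the two partners? The ketene `C[C:1](C)=[C:6]=O` carries a chain of three atoms, C1, C6 and an oxygen, joined by two double bonds in a row. C1 stands at the carbon end of that chain and bears two methyl groups and no hydrogen. C6 is the middle atom, and it carries no substituent: it has one double bond to C1 and one to its own oxygen. That oxygen has no label, and its double bond to C6 stands on both sides of the arrow. The other partner, `CC(C)[CH:2]=[O:5]`, is an aldehyde. C2 is its carbonyl carbon, which bears one hydrogen and an isopropyl group, and O5 is its carbonyl oxygen, with no further substituent.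

What is new in `CC(C)[C@H:2]1[O:5][C:6](=O)[C:1]1(C)C`? You find a four-membered ring of C1, C2, O5 and C6, closed by the two new bonds. C1 now bears its two methyl groups and two ring bonds. C6 is a carbonyl carbon within the ring, set between C1 and O5, and O5 is the ring oxygen. C2 carries its hydrogen and its isopropyl group and is now a stereocentre, drawn with one configuration.

On geometries from B3LYP-D3(BJ)/def2-SVP throughout: electronic energies in the gas phase, with barriers from the separated molecules. +3.2 kcal/mol: by so much this step's barrier moves from B3LYP-D3(BJ)/def2-SVP, 21.7 kcal/mol, to ωB97M-V/def2-TZVP, 24.9 kcal/mol. The class's own record, 357 steps computed alike: a median move of +4.8 kcal/mol, eight of ten from +3.5 kcal/mol to +6.6 kcal/mol: this step lies under the lower end of that span. What to allow for on a next step of this class computed alike: 1.8 kcal/mol around the barrier at B3LYP-D3(BJ)/def2-SVP with the class's median added, as in eight of ten or more of these steps. On this step itself 21.7 kcal/mol with the median added gives 26.5 kcal/mol, 1.6 kcal/mol from the 24.9 kcal/mol at ωB97M-V/def2-TZVP: within that allowance.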